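Which bonds have to be made and broken, between which labelled atoms, in `CCC[C:7]#[N+:2][CH-:5]/[C:1](C)=[N:6]/C>>CCC[c:7]1[n:2][cH:5][c:1](C)[n:6]1C`? As drawn, from left to right, this step is a ring closure of a C-imidoyl nitrile ylide to an imidazole. Take the one bond you must make: C7-N6 forms, joining the carbon that bears the propyl group to the nitrogen that bears a methyl group. And what has to break? Count the drawn bonds and you find that no link between these atoms is severed outright; three bonds change their order. C7-N2 is a triple bond in the reactant, and it ends as a double bond in a drawing of the product with localised bonds. C1-N6 is a double bond, and it drops to a single bond. C5-C1 is a single bond, and it rises to a double bond.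

What sits at these atoms? C7 carries the propyl group and is otherwise bonded to N2. N2 bears the formal positive charge and is linked to C7 and C5, with no substituent of its own. C5 bears the formal negative charge and one hydrogen. C1 carries a methyl group and is bonded to C5 and N6. Where do the formal charges go? The reactant is drawn with a plus on N2 and a minus on C5, and the product is drawn with neither. What is new in the product? A ring of five atoms, C7, N2, C5, C1 and N6, closed by C7-N6, with N6 now bonded to three carbons.

Gas phase, electronic energies, barriers from the reactant at its lowest located minimum; the geometries come from B3LYP-D3(BJ)/def2-SVP. 2.6 kcal/mol at M06-2X/def2-TZVP, 1.2 kcal/mol at ωB97M-V/def2-TZVP: this step's barrier moves by -1.4 kcal/mol between the two. Its class, 42 steps computed alike, has a median of -1.4 kcal/mol for that change, with eight of ten from -1.8 kcal/mol to +0.9 kcal/mol: this step lies inside that span. Add the class's median to a barrier at M06-2X/def2-TZVP: in eight of ten or more of these steps the sum lay within 2.3 kcal/mol of the barrier at ωB97M-V/def2-TZVP; on a next step of the class allow for as much. For this step the sum is 1.2 kcal/mol and the barrier at ωB97M-V/def2-TZVP 1.2 kcal/mol: 0.0 kcal/mol apart, within the allowance; taken as it is, the barrier at M06-2X/def2-TZVP misses that at ωB97M-V/def2-TZVP by 1.4 kcal/mol; this step is one of the 42 steps counted.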